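Look at what sits on the reacting atoms in `COC(=O)C[N+:2](=[CH2:8])[O-:7].CO[C:3]#[CH:5]>>COC(=O)C[N:2]1[CH2:8][CH:5]=[C:3](OC)[O:7]1`. As drawn, from left to right, this step is a 1,3-dipolar cycloaddition of a nitrone to an alkyne.

Take the left-hand molecule, `COC(=O)C[N+:2](=[CH2:8])[O-:7]`. What does N2 carry? It has a double bond to C8, a single bond to O7, and a methylene group that links it to a methyl ester. N2 bears a formal positive charge and O7 a formal negative charge. C8 is a methylene end with two hydrogens. The ester group stands on that linking methylene, one carbon away from N2, and it is bonded to neither C8 nor O7.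

Now you turn to the right-hand molecule, `CO[C:3]#[CH:5]`. Its triple bond joins C3 and C5. C3 carries a methoxy group, and C5 carries one hydrogen. The two ends of the alkyne therefore differ, and you have to ask: which end meets which atom? The labels tell you. C8-C5 is a new bond, and O7-C3 is a new bond. Two bonds form, and none breaks as drawn. What becomes of the multiple bonds? C8-N2 drops to a single bond, and C5-C3 drops to a double bond.

The product is `COC(=O)C[N:2]1[CH2:8][CH:5]=[C:3](OC)[O:7]1`, with a new five-membered ring made up of N2, C8, C5, C3 and O7. C3 now bears the methoxy group and O7, C5 bears its hydrogen and the ring double bond, and N2 is neutral and carries the ester arm.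

Barriers from the separated molecules, in electronic energy, in the gas phase, on geometries optimised at B3LYP-D3(BJ)/def2-SVP. -0.4 kcal/mol: by so much this step's barrier moves from M06-2X/def2-TZVP, 9.1 kcal/mol, to ωB97M-V/def2-TZVP, 8.7 kcal/mol. Eight of ten of the 194 steps of its class computed alike show a move between -1.9 kcal/mol and -0.8 kcal/mol, with a median of -1.2 kcal/mol: this step lies over the upper end of that span. A next step of this class computed alike: its barrier at M06-2X/def2-TZVP plus the class's median, give or take 0.7 kcal/mol, is what to expect at ωB97M-V/def2-TZVP: it held in eight of ten or more of these steps. On this step itself 9.1 kcal/mol with the median added gives 7.9 kcal/mol, 0.8 kcal/mol from the 8.7 kcal/mol at ωB97M-V/def2-TZVP: outside that allowance.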